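The forecaster could see the drawn structures, the bonds that change, the level and the medium. It could see no number of the calculation. The step in question is `CC(C)(C)[C:9]1=[C:6](c2ncco2)[C:1](=[O:8])[C:10](=[O:4])[O:7]1>>CC(C)(C)[C:9]([C:6](c1ncco1)=[C:1]=[O:8])=[O:7].[C-:10]#[O+:4]`.

As drawn, from left to right, this step is a loss of carbon monoxide from a furan-2,3-dione to an alpha-oxoketene.

What do the structures show? The reactant holds a five-membered ring. C10 stands in that ring between O7 and C1 and carries O4. C1 carries O8, C6 carries the oxazole ring, and C9 carries the tert-butyl group. The bonds O7-C10 and C10-C1 break, and C10 leaves with O4 as carbon monoxide. In the same step C1-C6 rises to a double bond, C6-C9 drops to a single bond, O7-C9 rises to a double bond and C10-O4 rises to a triple bond. What stays behind is `CC(C)(C)C(=O)C(=C=O)c1ncco1`.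

What might one foresee from this alone? The forecaster reasoned that loss of the small diatomic should lower the free energy of the transition state relative to the enthalpy. The forecaster thought that moderate heating should suffice for this ring, and it guessed a barrier from that. The forecaster reasoned that O7-C10 should be the weaker and more polar bond and should be broken further at the transition state. It expected C10-C1 to lag with the departing carbon still leaning on the skeleton. The forecaster assumed that each bond should be stretched beyond its normal length at the saddle point, and it guessed a length for each. The forecaster concluded that the ketene should be only partly formed there, and it judged the transition state central.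

How high is the barrier? Barriers are counted from the minimum at the reactant end of the path; unless something else is named they are given in free energy (low modes after Grimme, 1 M), in the gas phase, at ωB97M-V/def2-TZVP//B3LYP-D3(BJ)/def2-SVP. In the calculation, with the saddle point and the minima on both sides kept as optimised at B3LYP-D3(BJ)/def2-SVP, the barrier in free energy (low modes after Grimme, 1 M) above the minimum at the reactant end of the path in the gas phase comes to 29.3 kcal/mol at B3LYP-D3(BJ)/def2-SVP, 24.9 kcal/mol at B3LYP-D3(BJ)/def2-TZVP, 26.1 kcal/mol at M06-2X/6-311+G(d,p), 29.2 kcal/mol at ωB97X-D/def2-TZVP and 26.2 kcal/mol at ωB97M-V/def2-TZVP. The blind forecast of 31.0 kcal/mol for the barrier in free energy (low modes after Grimme, 1 M) above the minimum at the reactant end of the path at ωB97M-V/def2-TZVP//B3LYP-D3(BJ)/def2-SVP in the gas phase came out 4.8 kcal/mol too high. The step closes with a reaction energy in free energy (low modes after Grimme, 1 M) between the minima at the two ends of the path at ωB97M-V/def2-TZVP//B3LYP-D3(BJ)/def2-SVP in the gas phase that comes to 6.6 kcal/mol.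

How long are the two breaking bonds at the saddle point? The carbon-oxygen bond runs from O7-C10 measuring 1.39 Å at the reactant end of the path to O7-C10 measuring 2.14 Å at the transition state. The forecast of 2.05 Å for O7-C10 came out 0.09 Å too short, which counts as a hit. For the carbon-carbon bond the span is from C10-C1 measuring 1.55 Å at the reactant end of the path to C10-C1 measuring 2.18 Å at the transition state. The forecast of 1.85 Å for C10-C1 came out 0.33 Å too short.

How far have the bonds come, and where on the path does the saddle point stand? Bond orders are Wiberg bond orders in the IAO basis and charges are IAO charges, at B3LYP-D3(BJ)/def2-SVP. The two bonds to C10 carry a bond order of 0.20 for O7-C10 at the transition state and a bond order of 0.28 for C10-C1. Around the ring the optimised structure has a bond order of 1.67 for O7-C9, a bond order of 1.12 for C6-C9 and a bond order of 1.42 for C1-C6. The two outer carbonyls show a bond order of 2.42 for C10-O4 and a bond order of 2.00 for C1-O8. O7-C10 has covered 80% of the way to its product bond order, and C10-C1 has covered 68% of the way to its product bond order. The two breaking bonds have made 74% of their change in bond order on average, with a synchronicity of 0.92 at the transition state. The path runs in two stages through a single transition state, with no minimum between them. The blind forecast that the transition state would be central does not hold: the saddle point is late.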